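`CC(C)C1(C(C)C)C[C:7](=[O+:3][O-:1])C1`

Take the two bonds that have to change, C7-O1 and C7-O3, and read them off the reaction as drawn: `CC(C)C1(C(C)C)C[C:7](=[O+:3][O-:1])C1>>CC(C)C1(C(C)C)C[C:7]2(C1)[O:3][O:1]2`. The step drawn here, read from left to right, is a closure of a carbonyl oxide to a dioxirane. What do you have on the left? You have one molecule, the carbonyl oxide, built on a four-membered carbon ring. One ring carbon bears two isopropyl groups. C7 is the ring carbon across from that one, and a chain of two oxygens hangs from it. O3 is the inner oxygen, double-bonded to C7, and O1 is the outer oxygen, at the end of the chain. O3 carries a formal plus charge and O1 a formal minus charge, and the molecule as a whole is neutral. And on the right? You again have one neutral molecule, the dioxirane, which holds a three-membered ring of one carbon and two oxygens as well as the four-membered carbon ring. C7 is the one atom that the two rings share. What is new here? C7-O1 forms, and this new bond closes the ring of three. Which bond is gone? None is: C7-O3 drops to a single bond. C7 holds three neighbours on the left and four on the right. O3 and O1 carry no formal charge on the product side. Both reaction energies are differences between the reactant and the product, each at its lowest located minimum, product side less reactant side; the class is one in which one molecule becomes another; energies, geometries and harmonic frequencies alike come from B3LYP-D3(BJ)/def2-SVP, gas phase; 298.15 K, every species an ideal gas at 1 atm; the entropy term means minus the temperature times the entropy of the product side less that of the reactant side, so lost entropy shows as a plus. A correction of +0.7 kcal/mol leads from this step's reaction energy of -21.0 kcal/mol in electronic energy to -20.3 kcal/mol in free energy. The number of molecules stays the same, so translation and nearly all rotation carry over: the entropy term alone comes to +0.5 kcal/mol; beside the entropy term stands +0.2 kcal/mol of zero-point energy and thermal enthalpy. Whatever the class, over 17,607 computed steps in which one molecule becomes another, the largest with 26 non-hydrogen atoms, the corrections centre on a median of +0.1 kcal/mol, with four in five between -1.6 kcal/mol and +3.1 kcal/mol; where no class is known, the rule by the count of molecules adds nothing to the electronic reaction energy; keep a margin of 3.0 kcal/mol. Within the class, over 32 counted steps, the correction has its median at +1.1 kcal/mol; +0.3 kcal/mol to +1.6 kcal/mol holds four of five; this step lies inside that range. With the class known, add 1.1 kcal/mol to a further step's electronic reaction energy to get the one in free energy, with a margin of 0.8 kcal/mol (how far that range reaches from its median: at least four in five of the counted steps stay within that margin); what the margin covers is the correction's spread, not the error of a reaction energy; this class's margin exceeds half of its median correction (0.8 kcal/mol against 1.1 kcal/mol): four in five counted steps are corrected the same way, by anything from +0.3 kcal/mol to +1.6 kcal/mol, so the class's rule gives the sign rather than the amount. This step by the count of molecules: -21.0 kcal/mol unchanged, against -20.3 kcal/mol from the calculation, a gap of 0.7 kcal/mol, inside the count's margin of 3.0 kcal/mol. The class's rule on this step: -21.0 kcal/mol plus 1.1 kcal/mol gives -19.9 kcal/mol, which lies 0.4 kcal/mol from the computed -20.3 kcal/mol, inside the class's margin of 0.8 kcal/mol; of the two the class's rule lands nearer.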